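I read the drawing and nothing else for now. The step is `C[N+:8](=[CH2:2])[CH2-:6].CC(=O)N(C)C[C:3]#[CH:1]>>CC(=O)N(C)C[C:3]1=[CH:1][CH2:2][N:8](C)[CH2:6]1`. On the left partner, N8 carries a methyl group and the formal positive charge. N8 has two methylene carbons beside it: C2, joined to N8 by a double bond, and C6, joined by a single bond and carrying the formal negative charge. So each end of this partner is a methylene carbon with two hydrogens and no other group. On the right partner, C1 is the terminal alkyne carbon and holds one hydrogen. C3 is the inner alkyne carbon. C3 bears a methylene group, and that methylene group leads to an amide nitrogen with a methyl group and an acetyl group on it. No bond of the amide group changes as drawn. The step drawn here, read from left to right, is a 1,3-dipolar cycloaddition of an azomethine ylide to an alkyne.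

I list what must change. C2-C1 forms. C6-C3 forms. Those are the two new bonds. C2-N8 drops to a single bond. C1-C3 is a triple bond on the left and a double bond on the right. C1, C3, C6, N8 and C2 close up into a ring of five atoms, and N8 keeps its methyl group. In the ring, C2 and C6 each stand between N8 and a former alkyne carbon. The side chain stays on C3.

Now I want numbers, and I fix what they mean. Unless the sentence names something else, read every energy as electronic energy at B3LYP-D3(BJ)/def2-SVP in the gas phase and every barrier as measured from the complex of the two partners. By bond order is meant the Wiberg bond order in the IAO basis.

I follow the path from the reactant end. Where does the transition state lie? The transition state lies at 19% of the stretch of the path in which the bonds change. I look at C2 and C1, and at C6 and C3, at that place: at 19% of the stretch of the path in which the bonds change, the electronic energy at B3LYP-D3(BJ)/def2-SVP in the gas phase is 1.3 kcal/mol above the complex of the two partners, with C2-C1 at 2.57 Å (bond order 0.18), C6-C3 at 2.57 Å (0.17).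

How high is the barrier? The calculation gives a barrier that comes to 1.3 kcal/mol in electronic energy above the complex of the two partners at B3LYP-D3(BJ)/def2-SVP in the gas phase. Beside it stands a barrier that comes to 2.2 kcal/mol in electronic energy above the complex of the two partners at ωB97M-V/def2-TZVP//B3LYP-D3(BJ)/def2-SVP in the gas phase.

How far have the forming bonds come at the transition state? At the transition state the two forming bonds stand, on average, at 14% of their change in bond order; under 40% counts as early and over 60% as late, so it is early; the per cent of the stretch measures something else, the place on the way. Does either new bond lead there? At the transition state, C2-C1 and C6-C3 are about equally far along.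

Do C2-C1 and C6-C3 change together or one after the other? Along the path C2-C1 and C6-C3 change together. C2-C1 has made half of its change by 49% of the stretch of the path in which the bonds change, and C6-C3 has made half of its change by 50% of that stretch.

Next I watch C2, C1, C6 and C3: at 48% of the stretch of the path in which the bonds change, the electronic energy at B3LYP-D3(BJ)/def2-SVP in the gas phase is 6.7 kcal/mol below the complex of the two partners, with C2-C1 at 2.21 Å (bond order 0.53), C6-C3 at 2.22 Å (0.50). The path goes on beyond the point at 48% of that stretch: the energy there is still 75.5 kcal/mol above the minimum at the product end of the path. The whole step comes to a reaction energy of -82.2 kcal/mol in electronic energy between the minima at the two ends of the path at B3LYP-D3(BJ)/def2-SVP in the gas phase.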